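Start with the groups that sit on the reacting atoms, and read them off the drawing: `[CH:5]#[N+:1][NH-:8].C[Si](C)(C)[C:9](C)=[CH2:7]>>C[Si](C)(C)[C@@:9]1(C)[CH:5]=[N:1][NH:8][CH2:7]1`. The step drawn here, read from left to right, is a 1,3-dipolar cycloaddition of a nitrile imine to an alkene.

What stands left of the arrow? You have two molecules. One of them, `[CH:5]#[N+:1][NH-:8]`, is a chain of three heavy atoms: C5, N1 and N8. C5 is the carbon end of the chain and bears one hydrogen. N1, in the middle, bears no hydrogen and carries the formal positive charge. N8 is the nitrogen end; it bears one hydrogen and carries the formal negative charge. C5-N1 is drawn as a triple bond.

And the other molecule? In `[CH2:7]=[C:9](C)[Si](C)(C)C` the double bond joins C9 and C7. C7 is a methylene end with two hydrogens and no further group. C9 bears a methyl group and a trimethylsilyl group, with the silicon bonded directly to C9.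

Which atoms are joined? Read the labels across the arrow. Two bonds form. The new bond C5-C9 links the carbon end of the chain to the alkene carbon with the two groups, and the new bond N8-C7 links the nitrogen end to the methylene end. C5-N1 is a double bond in the drawn product, and C9-C7 drops to a single bond. Every hydrogen stays on the atom that bore it.

What is new in `C[C@:9]1([Si](C)(C)C)[CH:5]=[N:1][NH:8][CH2:7]1`? It has a five-membered ring, closed by those two new bonds, and it has no formal charges. C9 now bears four groups, the methyl group, the trimethylsilyl group, C5 and C7, and it is a stereocentre, drawn with one configuration.

In this class two molecules meet at the saddle point; level, geometries and harmonic frequencies: B3LYP-D3(BJ)/def2-SVP; ideal gases, 298.15 K, 1 atm each; barriers count from the separated molecules. The Gibbs free energy of activation is the electronic barrier plus the changes in zero-point energy and thermal enthalpy, plus the entropy term, which is minus the temperature times the change in entropy. In electronic energy 4.2 kcal/mol, in free energy 17.1 kcal/mol: this reaction's correction comes to +12.9 kcal/mol. By itself the entropy term is +12.3 kcal/mol: two molecules that moved freely are one unit at the saddle point, and that motion is now vibration. 176 reactions counted for the class: a median correction of +13.2 kcal/mol, four in five between +12.5 kcal/mol and +14.3 kcal/mol; here it lies inside that range. Among these reactions a correction of +13.2 kcal/mol brought the electronic barrier to the one in free energy, within a margin of 1.1 kcal/mol, in at least four cases in five. Here: 4.2 kcal/mol plus 13.2 kcal/mol makes 17.4 kcal/mol, against 17.1 kcal/mol computed: 0.3 kcal/mol apart, inside the margin.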